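Look at the drawing with me and read it from left to right: `[CH3:4][OH:1].c1coc([C:7](C2CC2)=[O:2])c1>>[CH2:4]=[O:1].c1coc([C@H:7](C2CC2)[OH:2])c1`. What sits on the atoms that react? On the left you have methanol, `[CH3:4][OH:1]`. Its carbon C4 carries three hydrogens, one of them named H4, and its oxygen O1 carries H1. Neither atom bears any other group. The partner is the ketone `[O:2]=[C:7](c1ccco1)C1CC1`. Its carbonyl carbon C7 carries no hydrogen and bears two rings directly: a cyclopropyl ring and a furan ring, the latter joined through the ring carbon next to the furan oxygen. How big are these rings? The cyclopropyl group is a three-membered ring of carbons, and the furan is a five-membered ring with one oxygen in it. Neither ring has a further substituent. O2 is bonded to C7 alone.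

As drawn, from left to right, this step is an uncatalysed transfer of two hydrogens from an alcohol to a carbonyl group.

Which bonds change, then? Trace H4: the H4-C4 bond breaks and the H4-C7 bond forms. Now trace H1: the O1-H1 bond breaks and the H1-O2 bond forms. You can count two bonds that form and two that break, all four of them bonds to hydrogen. And the heavy atoms? C4-O1 rises to a double bond, and C7-O2 drops to a single bond. Where do the two hydrogens start? On two bonded atoms, C4 and O1. Where do they land? Again on two bonded atoms, C7 and O2. C4 and O1 each give up one hydrogen, and C7 and O2 each receive one, all in the same step.

What do you have on the right? The methanol fragment has become formaldehyde, `[CH2:4]=[O:1]`, with two hydrogens left on C4 and none on O1. The ketone has become the secondary alcohol `[OH:2][C@H:7](c1ccco1)C1CC1`. C7 now bears four different groups: the former H4, the hydroxyl oxygen O2 with the former H1 on it, the furan ring and the cyclopropyl ring. The drawing fixes one configuration at that carbon. Both rings appear on the right just as they stand on the left.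

A bond's progress is the share made of its change in Wiberg bond order from end to end of the path; the energies, electronic, in the gas phase, at B3LYP-D3(BJ)/def2-SVP, count from the complex of the two partners. This step's barrier is 38.5 kcal/mol and its reaction energy +17.6 kcal/mol. The saddle point in numbers: H4-C7 1.36 Å (bond order 0.44), H1-O2 1.10 Å (bond order 0.54), H4-C4 1.34 Å (bond order 0.47) and O1-H1 1.30 Å (bond order 0.33). 57%: so far, on the mean, the four forming and breaking bonds have come at the saddle point; over 93 steps of the class, computed alike, the median is 51%, and the middle eight tenths run from 48% to 53%: this step lies over the upper end of that span. Of these steps the half with a reaction energy of +5.8 kcal/mol or under has its saddle points at a median of 50%, the other half at 52%: in this class the bonds have come less far at the saddle points of the less uphill steps; this step is of the more uphill half. Beside two other classes computed alike, from the most downhill on, each with its median reaction energy and the median of how far the bonds have come at its saddle points: 342 steps of the kind an intramolecular Diels-Alder reaction: -36.4 kcal/mol, 35%; 136 steps of the kind a [4+2] cycloaddition of an alpha-oxoketene with a carbonyl compound to a 1,3-dioxin-4-one: -22.6 kcal/mol, 24%; this step's own class, 93 steps: +5.8 kcal/mol, 51%. Within 3 points of the median of this step's class: there lie eight of ten or more of its steps, and so much a next step of the class has to allow for; less far the less uphill that next step is.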